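The bonds that change in `N#CC[C@H:6]1[CH2:3][C:4](c2ccccc2)=[N:2]1>>N#CC/[CH:6]=[N:2]/[C:4](c1ccccc1)=[CH2:3]` are C3-C6, C3-C4, N2-C6 and C4-N2. Of these, C3-C6 breaks, C3-C4 rises to a double bond, N2-C6 rises to a double bond, and C4-N2 drops to a single bond. As drawn, from left to right, this step is a four-electron ring opening of a 1-azetine.

The drawn reactant holds a four-membered ring. C4 carries the phenyl group, C3 is a methylene, and C6 carries a methylene that leads on to the cyano group. In the product the open chain runs C3, C4, N2, C6, with C3 as a terminal methylene. How far does C3-C6 stretch at the saddle point? Do the other three bonds keep pace with it? Does charge gather at either end of the breaking bond? How high is the climb, and where does the step end?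

By bond order is meant the Wiberg bond order in the IAO basis, by charge the IAO charge, at B3LYP-D3(BJ)/def2-SVP. The calculation has C3-C6 measuring 1.56 Å at the reactant end of the path and C3-C6 measuring 2.12 Å at the transition state. The optimised saddle point has C3-C6 with a bond order of 0.57, C3-C4 with a bond order of 1.32 and N2-C6 with a bond order of 1.36. The remaining bond is C4-N2 with a bond order of 1.48. In terms of progress, C3-C6 has made 45% of its change in bond order. The saddle point is central, and the path runs in one stage.

The computed charge at one end of the breaking bond is -0.30 e on C3 at the reactant end of the path, beside -0.34 e on C3 at the transition state. At the other end it is 0.03 e on C6 at the reactant end of the path, beside 0.06 e on C6 at the transition state.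

That leaves the climb itself, and here energies are given in enthalpy at PBE0-D3(BJ)/def2-TZVP//B3LYP-D3(BJ)/def2-SVP in the gas phase, unless something else is named, and a barrier is counted from the minimum at the reactant end of the path. The calculation gives a barrier of 34.1 kcal/mol in enthalpy above the minimum at the reactant end of the path at PBE0-D3(BJ)/def2-TZVP//B3LYP-D3(BJ)/def2-SVP in the gas phase. The computed step ends with a reaction energy of 3.0 kcal/mol in enthalpy between the minima at the two ends of the path at PBE0-D3(BJ)/def2-TZVP//B3LYP-D3(BJ)/def2-SVP in the gas phase.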